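In `COC(=O)[N-:1]/[N+:9](C)=[N:6]/C.CO[C:7]#[CH:3]>>COC(=O)[N:1]1[N:9](C)[N:6](C)[CH:3]=[C:7]1OC`, the bonds to be made are N6-C3 and N1-C7, and none has to be broken outright. As drawn, from left to right, this step is a 1,3-dipolar cycloaddition of an azimine to an alkyne. The azimine is an open chain of three nitrogen atoms, N1, N9 and N6. N1 carries the formal negative charge and a methoxycarbonyl group; N9 carries the formal positive charge and a methyl group; N6, joined to N9 by a double bond, carries a second methyl group. The other reactant is methoxyacetylene, a terminal alkyne in which C7 bears the methoxy group, C3 bears a hydrogen atom, and a triple bond joins the two carbons. The product is a single neutral molecule built on a five-membered ring of three nitrogen atoms and two carbon atoms. N6-N9 drops to a single bond, and C3-C7 is a double bond in the ring. The new bonds pair N1, the nitrogen with the ester group, with the methoxy-bearing C7, and pair the methyl-bearing N6 with the hydrogen-bearing C3. Each of the three ring nitrogen atoms has three single bonds. Electronic energies in the gas phase are used throughout; the geometries come from B3LYP-D3(BJ)/def2-SVP and stay the same at both levels; each reaction energy is taken between the separate, relaxed molecules of the two sides. This step's reaction energy is -62.8 kcal/mol at B3LYP/def2-SVP and -69.7 kcal/mol at B3LYP-D3(BJ)/def2-SVP, a shift of -6.9 kcal/mol. Over 413 counted steps of this class, shifts run from -9.8 kcal/mol to -6.8 kcal/mol in eight cases of ten, with a median of -8.1 kcal/mol; among those counted, this step lies inside that span. As to a further step of the class, its reaction energy at B3LYP/def2-SVP less 8.1 kcal/mol stands for the one at B3LYP-D3(BJ)/def2-SVP, allowing 1.7 kcal/mol (how far that span reaches from its median); the margin is on the shift between the two levels alone, not on how accurate either level is. Worked on this step, -62.8 kcal/mol less 8.1 kcal/mol makes -70.9 kcal/mol; the calculation at B3LYP-D3(BJ)/def2-SVP has -69.7 kcal/mol; the two values lie 1.2 kcal/mol apart, inside the margin.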